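`CC[C:9]1=[CH:3][CH:4]=[CH:7]C1.C[N:6]=[O:1]`

The bonds that change lie in a ring of six reacting atoms, O1, N6, C7, C4, C3 and C9, and the saddle point has the exo shape. The diene `CC[C:9]1=[CH:3][CH:4]=[CH:7]C1` supplies C9, C3, C4 and C7, with the ethyl group on C9. The nitroso compound `C[N:6]=[O:1]` supplies N6, which bears a methyl group, and O1. Two bonds form: C7-N6 forms and C9-O1 forms. C7-C4 drops to a single bond, C3-C9 drops to a single bond, and N6-O1 drops to a single bond. C4-C3 rises to a double bond. The outcome is the bicyclic adduct `CC[C@@:9]12C[C@@H:7]([CH:4]=[CH:3]1)[N:6](C)[O:1]2`.

How high does this one saddle point stand, and how does the answer depend on the kind of energy and on the level at which it is quoted? A convention is needed at this point: what follows is electronic energy at ωB97M-V/def2-TZVP on geometries from B3LYP-D3(BJ)/def2-SVP in the gas phase wherever nothing else is named, with each barrier counted from the separated molecules. In that convention the calculation finds a barrier in electronic energy above the separated molecules at ωB97M-V/def2-TZVP//B3LYP-D3(BJ)/def2-SVP in the gas phase that comes to 19.5 kcal/mol.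

The kind of energy is varied next, one correction at a time. With the vibrational ground state included, going from electronic energy to electronic energy with zero-point energy at B3LYP-D3(BJ)/def2-SVP in the gas phase raises the barrier, counted from the separated molecules, by 2.3 kcal/mol. As for the thermal terms, going from electronic energy to enthalpy at B3LYP-D3(BJ)/def2-SVP in the gas phase raises the barrier, counted from the separated molecules, by 1.3 kcal/mol. The enthalpy figure for the step is a barrier in enthalpy above the separated molecules at ωB97M-V/def2-TZVP//B3LYP-D3(BJ)/def2-SVP in the gas phase that comes to 20.8 kcal/mol. The free energy comes next, and here going from electronic energy to free energy (harmonic, 1 atm) at B3LYP-D3(BJ)/def2-SVP in the gas phase raises the barrier, counted from the separated molecules, by 14.9 kcal/mol. The computed result is a barrier in free energy (harmonic, 1 atm) above the separated molecules at ωB97M-V/def2-TZVP//B3LYP-D3(BJ)/def2-SVP in the gas phase that comes to 34.3 kcal/mol. When the low modes are handled differently, the same saddle point shows a barrier in free energy (low modes after Grimme, 1 atm) above the separated molecules at ωB97M-V/def2-TZVP//B3LYP-D3(BJ)/def2-SVP in the gas phase that comes to 34.7 kcal/mol. What remains is the standard state. The standard state of a free energy for dissolved species is a fixed reference concentration of each species, in place of the fixed reference pressure used for a gas. With that change of reference, going from electronic energy to free energy (harmonic, 1 M) at B3LYP-D3(BJ)/def2-SVP in the gas phase raises the barrier, counted from the separated molecules, by 13.0 kcal/mol.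

The level of theory is the other variable, with the geometries kept as they are. Side by side, the barrier in electronic energy above the separated molecules in the gas phase, always with the saddle point and the minima on both sides as optimised at B3LYP-D3(BJ)/def2-SVP, comes to 11.3 kcal/mol at B3LYP-D3(BJ)/def2-SVP, 10.4 kcal/mol at B3LYP-D3(BJ)/6-31G(d), 15.0 kcal/mol at B3LYP-D3(BJ)/def2-TZVP, 10.1 kcal/mol at PBE0-D3(BJ)/def2-SVP and 19.5 kcal/mol at ωB97M-V/def2-TZVP. Against the level of the geometry itself, going from B3LYP-D3(BJ)/def2-SVP to B3LYP-D3(BJ)/6-31G(d)//B3LYP-D3(BJ)/def2-SVP, in electronic energy in the gas phase, moves the barrier, counted from the separated molecules, by 0.9 kcal/mol, which counts as about the same. With the other basis set, going from B3LYP-D3(BJ)/def2-SVP to B3LYP-D3(BJ)/def2-TZVP//B3LYP-D3(BJ)/def2-SVP, in electronic energy in the gas phase, raises the barrier, counted from the separated molecules, by 3.8 kcal/mol. With the other functional, going from B3LYP-D3(BJ)/def2-SVP to PBE0-D3(BJ)/def2-SVP//B3LYP-D3(BJ)/def2-SVP, in electronic energy in the gas phase, lowers the barrier, counted from the separated molecules, by 1.2 kcal/mol. Back at the level of the convention and in the concentration-based standard state, the step has a barrier in free energy (harmonic, 1 M) above the separated molecules at ωB97M-V/def2-TZVP//B3LYP-D3(BJ)/def2-SVP in the gas phase that comes to 32.4 kcal/mol.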